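On one side stands `O[N:4]=[CH2:1]`: C1 is a methylene end joined by a double bond to N4, and N4 bears a hydroxyl group. On the other side stands `CC(C)[CH:2](C)[NH2:9]`: C2 carries a methyl group, an isopropyl group, the hydrogen H2 and the amino nitrogen N9, and N9 carries H9 along with a second hydrogen. The reaction as drawn is `O[N:4]=[CH2:1].CC(C)[CH:2](C)[NH2:9]>>O[NH:4][CH3:1].[H]/[N:9]=[C:2](/C)C(C)C`.

Two hydrogens move: H9 leaves N9 for C1, and H2 leaves C2 for N4. Two bonds form, C1-H9 and N4-H2, and two break, N9-H9 and C2-H2. C2-N9 rises to a double bond, and C1-N4 drops to a single bond. The reacting atoms form a ring of six atoms at the transition state, running through C1, N4, H2, C2, N9 and H9.

What should be expected from these structures alone? The forecaster pictured both hydrogens moving through a single saddle with no intermediate, and it concluded that the path would run in one stage. The forecaster reasoned that the hydrogens would travel the awkward way round: the carbon-bound H2 would go to N4 and the nitrogen-bound H9 would go to C1. Neither hydrogen would find a partner that wanted it strongly. That awkward polarity should push the barrier above the cost of a transfer with the reverse mapping. The alkyl groups on C2 should ease the loss of H2, and the forecaster thought the lone pair of N9 would help too. The forecaster argued that exchanging one carbon-nitrogen double bond for another would leave the reaction roughly thermoneutral, and it inferred that the transition state would be central. The forecaster expected C2-H2 to change before C1-H9 because it judged that cleavage to be the weaker and better stabilised one. The transfer of H9 from N9 to C1 should trail.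

With these expectations set out, the path can be followed from the reactant end. For everything below, energies are given in electronic energy at B3LYP-D3(BJ)/def2-SVP in the gas phase, unless something else is named, and a barrier is counted from the complex of the two partners. By bond order is meant the Wiberg bond order in the IAO basis. The four bonds to H9 and H2 are the ones to follow. A first look at them comes part way up the climb. 24% into the stretch of the path in which the bonds change, the electronic energy at B3LYP-D3(BJ)/def2-SVP in the gas phase stands at 20.8 kcal/mol above the complex of the two partners; C1-H9 is 1.91 Å long (bond order 0.05), N4-H2 is 1.65 Å long (0.11), N9-H9 is 1.05 Å long (0.88), C2-H2 is 1.09 Å long (0.81).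

Where does the saddle lie, and what do the four bonds look like there? The transition state lies at 60% of the stretch of the path in which the bonds change. Turning to the saddle itself, 60% into the stretch of the path in which the bonds change, the electronic energy at B3LYP-D3(BJ)/def2-SVP in the gas phase stands at 45.3 kcal/mol above the complex of the two partners; C1-H9 is 1.47 Å long (bond order 0.37), N4-H2 is 1.21 Å long (0.58), N9-H9 is 1.21 Å long (0.57), C2-H2 is 1.45 Å long (0.33).

How high is the step as a whole? The calculation finds a barrier in electronic energy above the complex of the two partners at B3LYP-D3(BJ)/def2-SVP in the gas phase that comes to 45.3 kcal/mol. Beside it stands a barrier in electronic energy above the complex of the two partners at ωB97M-V/def2-TZVP//B3LYP-D3(BJ)/def2-SVP in the gas phase that comes to 54.9 kcal/mol. On the height of the climb, the blind forecast of 42.0 kcal/mol for the barrier in electronic energy above the complex of the two partners at B3LYP-D3(BJ)/def2-SVP in the gas phase came out 3.3 kcal/mol too low.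

The next matter is how far each bond has come at the saddle, taken pair by pair. At the transition state, C1-H9 is less advanced than N4-H2, and at the transition state, N9-H9 is less advanced than N4-H2. C2-H2 is further along than C1-H9 at the transition state, and at the transition state, N9-H9 is less advanced than C2-H2. Regarding the place of the saddle, the blind forecast that the transition state would be central holds: judged by how far the bond changes have come, the transition state is central.

Do the bonds change together or one after the other? The answer has to come from the place on the path at which each bond reaches its midpoint. C2-H2 is half changed at 55% of the stretch of the path in which the bonds change, and N4-H2 is half changed at 54% of that stretch. C1-H9 is half changed at 64% of that stretch, and N9-H9 is half changed at 63% of that stretch. As to the sequence, the blind forecast that C2-H2 would change before C1-H9 along the path has the numbers leaning in its favour: they put C2-H2 ahead, though not by enough on every measure for a firm call. The forecast that the path would run in one stage holds: the path runs in one stage.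

Beyond the saddle, the bonds to inspect are again the same four, with C1-H9 and N4-H2 on the forming side and N9-H9 and C2-H2 on the breaking side. 76% into the stretch of the path in which the bonds change, the electronic energy at B3LYP-D3(BJ)/def2-SVP in the gas phase stands at 30.4 kcal/mol above the complex of the two partners; C1-H9 is 1.13 Å long (bond order 0.78), N4-H2 is 1.05 Å long (0.81), N9-H9 is 1.55 Å long (0.17), C2-H2 is 1.67 Å long (0.10). The point at 76% of that stretch is not the path's end: its energy stands 29.9 kcal/mol above the minimum at the product end of the path. The step carries a reaction energy in electronic energy between the minima at the two ends of the path at B3LYP-D3(BJ)/def2-SVP in the gas phase that comes to 0.5 kcal/mol.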